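Two bonds are our business in `Clc1ccccc1[N+:6](=[CH2:8])[CH-:2]/[CH:7]=[CH:4]\[CH3:10]>>Clc1ccccc1[N:6]([CH3:8])/[CH:2]=[CH:7]\[CH:4]=[CH2:10]`: H10-C10 has to break and H10-C8 has to form.

The step drawn here, read from left to right, is a [1,6] shift of hydrogen from a methyl group, cis to the dipole on the far carbon of the vinyl group, to the methylene end of a vinyl azomethine ylide, giving an N-methyl-1-aminodiene.

Let us read along the drawing, unhurried. H10 leaves the methyl carbon C10 and arrives on C8, the methylene carbon attached to N6. On the left we have drawn a formal positive charge on N6 and a formal negative charge on C2; on the right, neither atom carries one. Along the chain, C10-C4 rises to a double bond and C7-C2 rises to a double bond. C4-C7 drops to a single bond, and N6-C8 drops to a single bond as well.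

The saddle point and the minima on both sides were optimised at B3LYP-D3(BJ)/def2-SVP, and every other level we write up here is a single point on those geometries. That leaves us with two questions on the board. How high is this saddle point? And how far does that number differ from level to level?

The setting, unless another is named: electronic energy, B3LYP-D3(BJ)/def2-SVP, the gas phase, with a barrier measured from the reactant at its lowest located minimum. Our step has a barrier that comes to 4.8 kcal/mol in electronic energy above the reactant at its lowest located minimum at B3LYP-D3(BJ)/def2-SVP in the gas phase.

Now the single points. Next on the board, the step has a barrier that comes to 3.3 kcal/mol in electronic energy above the reactant at its lowest located minimum at PBE0-D3(BJ)/def2-SVP//B3LYP-D3(BJ)/def2-SVP in the gas phase. The same functional with the next basis set on our list brings a barrier that comes to 6.0 kcal/mol in electronic energy above the reactant at its lowest located minimum at PBE0-D3(BJ)/def2-TZVP//B3LYP-D3(BJ)/def2-SVP in the gas phase. Back on the original basis set, the remaining functional yields a barrier that comes to 4.6 kcal/mol in electronic energy above the reactant at its lowest located minimum at ωB97X-D/def2-SVP//B3LYP-D3(BJ)/def2-SVP in the gas phase.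

Now the other end of the path. Starting again at the geometry's own level, the step comes with a -26.1 kcal/mol reaction energy in electronic energy between the reactant and the product, each at its lowest located minimum at B3LYP-D3(BJ)/def2-SVP in the gas phase. The next single point on our list gives a -26.4 kcal/mol reaction energy in electronic energy between the reactant and the product, each at its lowest located minimum at PBE0-D3(BJ)/def2-SVP//B3LYP-D3(BJ)/def2-SVP in the gas phase. The one beside it has a -25.1 kcal/mol reaction energy in electronic energy between the reactant and the product, each at its lowest located minimum at PBE0-D3(BJ)/def2-TZVP//B3LYP-D3(BJ)/def2-SVP in the gas phase. The last on the board shows a -29.5 kcal/mol reaction energy in electronic energy between the reactant and the product, each at its lowest located minimum at ωB97X-D/def2-SVP//B3LYP-D3(BJ)/def2-SVP in the gas phase.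

We return to the barrier and set each single point against the geometry's own level, in the same order. In electronic energy in the gas phase, the change from B3LYP-D3(BJ)/def2-SVP to PBE0-D3(BJ)/def2-SVP//B3LYP-D3(BJ)/def2-SVP lowers the barrier, counted from the reactant at its lowest located minimum, by 1.5 kcal/mol. Taking the second, in electronic energy in the gas phase, the change from B3LYP-D3(BJ)/def2-SVP to PBE0-D3(BJ)/def2-TZVP//B3LYP-D3(BJ)/def2-SVP raises the barrier, counted from the reactant at its lowest located minimum, by 1.2 kcal/mol. For the third, in electronic energy in the gas phase, the change from B3LYP-D3(BJ)/def2-SVP to ωB97X-D/def2-SVP//B3LYP-D3(BJ)/def2-SVP moves the barrier, counted from the reactant at its lowest located minimum, by 0.2 kcal/mol: the two values count as about the same.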